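Reading the groups off `COC(=O)C[C:5]1=[CH:9][C@@H:4]2O[C@H:8]1[CH:6]=[CH:3]2>>COC(=O)C[c:5]1[cH:9][cH:4]o[cH:8]1.[CH:3]#[CH:6]`: the one substituent on the bicycle is a methyl ester on a methylene arm, and the arm hangs on C5, with C8 and C9 as its ring neighbours. The step drawn here, read from left to right, is a retro-Diels-Alder loss of an alkyne from a 7-oxanorbornadiene to a furan.

Skeleton of the reactant, for my own later use: a six-membered carbon ring spanned by one oxygen bridge. C4 and C8 are the bridgeheads. Each carries one hydrogen and the bridging oxygen. Two carbon bridges link them, and they are easy to mix up. The substituted one runs C4, C9, C5, C8, with the double bond between C9 and C5; C9 carries one hydrogen. The bare one runs C4, C3, C6, C8, with the double bond between C3 and C6; C3 and C6 carry one hydrogen each.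

Two bonds break, C4-C3 and C8-C6, and both belong to the bare bridge. No new connection between atoms appears anywhere; every other change is a change of bond order. C6-C3 rises to a triple bond, and that pair of carbons leaves as acetylene, each with its one hydrogen. In the ring that stays, C4-C9 rises to a double bond, C5-C8 rises to a double bond, and C9-C5 drops to a single bond. New in the furan, then, is that pattern of two ring double bonds, one on each side of the oxygen. C4 and C8 each keep their hydrogen and the oxygen, and C5 keeps the ester arm.

On geometries from B3LYP-D3(BJ)/def2-SVP throughout: electronic energies in the gas phase, with barriers from the reactant at its lowest located minimum. +3.4 kcal/mol: by so much this step's barrier moves from M06-2X/def2-TZVP, 37.9 kcal/mol, to ωB97M-V/def2-TZVP, 41.3 kcal/mol. Over 153 steps of the class, computed alike, that change has a median of +3.8 kcal/mol; its middle eight tenths run from +3.4 kcal/mol to +4.3 kcal/mol: this step lies at the lower edge of that span. For a next step of this class computed alike: add the class's median to the barrier at M06-2X/def2-TZVP and allow for 0.5 kcal/mol: so near the sum came to the barrier at ωB97M-V/def2-TZVP in eight of ten or more of these steps. This step's own sum, 41.7 kcal/mol, misses its barrier at ωB97M-V/def2-TZVP by 0.4 kcal/mol: within the allowance.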